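Which bonds have to be made and broken in `CC(=O)[N:4]=[S@@:1](C1OCCO1)[CH2:2][C:6](C)=[CH2:3]>>CC(=O)[N:4]([CH2:3][C:6](C)=[CH2:2])[S:1]C1OCCO1`? The step drawn here, read from left to right, is a [2,3] rearrangement of an allyl sulfilimine to an N-allyl sulfenamide. C3-N4 is the new bond on the product side, and C2-S1 is gone. What do you see at S1 on the left? S1 carries three partners: N4 through a double bond, the methylene carbon C2, and a carbon of a saturated ring. That ring has five members, three carbons and two oxygens, and the carbon attached to sulfur stands between the two oxygens. N4 carries an acetyl group. C2 is joined to C6, C6 carries a methyl group, and C6 is doubly bonded to the methylene end C3. Now read the right side, and you find N4 with three partners: the acetyl carbon, S1 and C3. S1 has two, N4 and the ring carbon, and the bond between sulfur and nitrogen is drawn single. The drawing marks a configuration at S1 on the left and none on the right. And the carbon chain? C6-C2 rises to a double bond, and C3-C6 drops to a single bond. C2 is now the methylene end of the double bond, and C3 is a methylene carbon attached to N4. All energies are electronic energies in the gas phase; by reaction energy is meant the difference between the reactant and the product, each at its lowest located minimum; the two levels differ in how the energy is computed, not in the structures: the geometries are those of B3LYP-D3(BJ)/def2-SVP. This step's reaction energy reads -30.3 kcal/mol at B3LYP-D3(BJ)/def2-SVP and -25.5 kcal/mol at ωB97M-V/def2-TZVP; that is a shift of +4.8 kcal/mol. Over 70 counted steps of this class, the shift has its median at +6.8 kcal/mol; +5.8 kcal/mol to +8.2 kcal/mol holds eight of ten; this step is among those counted and lies under that span. Given a further step of the class, the reaction energy at ωB97M-V/def2-TZVP is estimated as the one at B3LYP-D3(BJ)/def2-SVP plus 6.8 kcal/mol, with a margin of 1.4 kcal/mol, that span's farthest reach from its median; what the margin covers is the shift's spread among the counted steps, not the error of either level. Applied to this step, the rule turns -30.3 kcal/mol into -23.5 kcal/mol (plus 6.8 kcal/mol); the value computed at ωB97M-V/def2-TZVP is -25.5 kcal/mol, 2.0 kcal/mol away, outside the margin; taken over unchanged, the value at B3LYP-D3(BJ)/def2-SVP would lie 4.8 kcal/mol from the one at ωB97M-V/def2-TZVP.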